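`C[c:1]1[n:5][n:7](-c2ccoc2)[c:3](=O)[o:9]1`

A methyl group sits on C1, a furan ring on N7 and an exocyclic carbonyl oxygen on C3 of the five-membered ring in `C[c:1]1[n:5][n:7](-c2ccoc2)[c:3](=O)[o:9]1`. N5 and O9 carry no substituent. The furan ring is joined to N7 through a carbon one atom removed from the furan oxygen, and neither that ring nor the methyl carbon holds a labelled atom. The step as drawn is `C[c:1]1[n:5][n:7](-c2ccoc2)[c:3](=O)[o:9]1>>C[C:1]#[N+:5][N-:7]c1ccoc1.O=[C:3]=[O:9]`. The step drawn here, read from left to right, is a loss of carbon dioxide from a 1,3,4-oxadiazol-2(3H)-one to a nitrile imine.

The five-membered ring consists of two carbons, two nitrogens and one oxygen. C1 is bonded to N5 and O9, C3 is bonded to N7 and O9, and N5 is bonded to N7. O9 therefore bridges the two ring carbons on one side, and the N5-N7 pair bridges them on the other. Two ring bonds break, C1-O9 and N7-C3, and they share no atom. Their cleavage divides the ring into a fragment of two ring atoms, C3 and O9, and a fragment of three ring atoms, C1, N5 and N7. C3 retains its exocyclic oxygen, and the C3-O9 bond rises to a double bond, giving `O=C=O`. The other fragment is the open chain `C[C:1]#[N+:5][N-:7]c1ccoc1`, in which C1 bears the methyl group and a triple bond to N5. N5 carries a formal positive charge, and N7 carries a formal negative charge and the furan ring.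

Electronic energies in the gas phase, barriers from the reactant at its lowest located minimum; both levels on geometries from B3LYP-D3(BJ)/def2-SVP. From B3LYP-D3(BJ)/def2-SVP to B3LYP-D3(BJ)/def2-TZVP this step's barrier goes from 54.0 kcal/mol to 51.7 kcal/mol: by -2.3 kcal/mol. For that change the class's median is -2.7 kcal/mol over 82 steps computed alike; eight of ten lie between -3.3 kcal/mol and -2.5 kcal/mol; this step lies over the upper end of that span. Add the class's median to a barrier at B3LYP-D3(BJ)/def2-SVP: in eight of ten or more of these steps the sum lay within 0.6 kcal/mol of the barrier at B3LYP-D3(BJ)/def2-TZVP; on a next step of the class allow for as much. This step's own sum, 51.3 kcal/mol, misses its barrier at B3LYP-D3(BJ)/def2-TZVP by 0.4 kcal/mol: within the allowance; the allowance is the longer of the span's two sides, so a step beyond the span's nearer end can still lie within the allowance; with nothing added the two barriers lie 2.3 kcal/mol apart; this step is itself among the 82 steps counted.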